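`C[OH:1].[H]/N=[C:7](/C)[CH:4](N)O`

Seeing methanol next to the imine, the forecaster thought of a closed exchange among four atoms. The drawn structures say what has to happen. C7-O1 forms and C4-H1 forms. O1-H1 breaks and C4-C7 breaks. All four reacting atoms lie in one ring of four atoms at the transition state. To fix the names for these notes: partner A is `C[OH:1]`, which bears O1 and H1, and partner B is `[H]/N=[C:7](/C)[CH:4](N)O`, which bears C4 and C7.

How the forecast ran, kept short for later. The forecaster reasoned that the hydrogen would have to bridge oxygen and carbon at an acute angle. It reasoned that cleaving a carbon-carbon single bond in the same ring would add to the cost. The forecaster argued that the imine carbon should take the incoming oxygen readily, and that the imine nitrogen could absorb the electron density that arrives with it. In the forecaster's view the amino and hydroxyl groups on C4 would steady a developing negative character there, so C4 should leave more easily than a bare alkyl carbon. Proton transfer from oxygen straight to carbon with no assisting base was still expected to be costly, and the guessed barrier was set accordingly. For the geometry, the forecaster pictured oxygen attack on the imine carbon as leading, so the new carbon-oxygen bond should be advanced but still stretched. The hydrogen was expected to sit between oxygen and C4, with its old bond to oxygen lengthened. The forecaster judged that making and breaking would be roughly balanced, so the transition state should be central.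

Now the calculation, geometry before energy. For the new bond to oxygen, the optimised saddle point has a C7-O1 distance of 1.99 Å at the transition state, against a C7-O1 distance of 1.37 Å at the product end of the path. The blind forecast of 1.85 Å for C7-O1 at the transition state is 0.14 Å shorter than the calculated value and counts as a hit. The bond that hands over the hydrogen starts from an O1-H1 distance of 0.97 Å at the reactant end of the path and the saddle point shows an O1-H1 distance of 1.26 Å at the transition state. On that length, the forecast of 1.25 Å for O1-H1 is 0.01 Å shorter than the calculated value and counts as a hit. The other two ring bonds, for completeness, come with a C4-H1 distance of 1.36 Å and a C4-C7 distance of 2.20 Å.

Next question: how high does this ring of four atoms sit? A convention to note down once: energies are given in electronic energy at ωB97M-V/def2-TZVP//B3LYP-D3(BJ)/def2-SVP in the gas phase, unless something else is named, and a barrier is counted from the separated molecules. Splitting the climb between the two molecules, the electronic distortion energy of partner A at B3LYP-D3(BJ)/def2-SVP in the gas phase, 28.7 kcal/mol, is smaller than that of partner B, 60.6 kcal/mol. Set against these costs is an electronic interaction energy of -17.7 kcal/mol between the two distorted partners at the transition state at B3LYP-D3(BJ)/def2-SVP in the gas phase. The geometry level itself yields a barrier in electronic energy above the separated molecules at B3LYP-D3(BJ)/def2-SVP in the gas phase that comes to 71.5 kcal/mol. The calculation then arrives at a barrier in electronic energy above the separated molecules at ωB97M-V/def2-TZVP//B3LYP-D3(BJ)/def2-SVP in the gas phase that comes to 80.9 kcal/mol. For the height of the climb, the blind forecast of 52.0 kcal/mol for the barrier in electronic energy above the separated molecules at ωB97M-V/def2-TZVP//B3LYP-D3(BJ)/def2-SVP in the gas phase lies 28.9 kcal/mol under the calculated value.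

What remains is where the saddle point lies between the two ends. One definition is needed here: by bond order is meant the Wiberg bond order in the IAO basis, by charge the IAO charge, at B3LYP-D3(BJ)/def2-SVP. Among the single bonds, C4-C7 has made 73% of its change in bond order at the transition state, while C7-O1 has made 31% of its change in bond order. So the forecaster's guess that oxygen attack would lead does not hold. Over the whole ring, on average the four forming and breaking bonds stand at 52% of their change in bond order. As to its place on the path, the blind forecast that the transition state would be central holds: the transition state is central.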